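Look at this drawing with me and start with what sits on the reacting atoms: `C[N+:1](C)([O-:5])[CH2:6][C:9]#[C:2]c1ccc(F)cc1>>C[N:1](C)[O:5][C:2](c1ccc(F)cc1)=[C:9]=[CH2:6]`. As drawn, from left to right, this step is a [2,3] shift of propargylamine N-oxides to O-allenyl hydroxylamines. What does the nitrogen carry in `C[N+:1](C)([O-:5])[CH2:6][C:9]#[C:2]c1ccc(F)cc1`? N1 bears two methyl groups, the oxygen O5 and the methylene carbon C6; it has a formal positive charge, and O5 has a formal negative charge. What stands next to that methylene group? C6 is joined to C9, C9 is triple-bonded to C2, and C2 carries a para-fluorophenyl ring. So the oxygen and the aryl-bearing alkyne carbon are the two atoms you need to watch, with one carbon chain linking them through N1. Which bonds change? C2-O5 forms and C6-N1 breaks. Within the carbon chain, C9-C6 rises to a double bond, and the triple bond C2-C9 becomes a double bond. What is new in `[CH2:6]=[C:9]=[C:2]([O:5][N:1](C)C)c1ccc(F)cc1`? You now have an allene with C9 at its centre: C6 is its methylene end, and C2 bears the aryl ring and O5. N1 is a neutral amine nitrogen bonded to O5, and the drawing shows no formal charges. B3LYP-D3(BJ)/def2-SVP for energies, geometries and harmonic frequencies alike, an ideal gas at 298.15 K and 1 atm; in this class one molecule passes through the saddle point, and barriers count from the reactant at its lowest located minimum. Zero-point energy, thermal enthalpy and entropy all change on the way up; the first two changes, and minus the temperature times the third, make the electronic barrier a free energy of activation. This step's barrier goes from 12.7 kcal/mol in electronic energy to 11.9 kcal/mol in free energy: by -0.8 kcal/mol. 36 of this class's steps give a median correction of -1.8 kcal/mol; their middle four fifths span -2.1 kcal/mol to -0.8 kcal/mol; the step told here lies at the upper end of that range. The electronic barrier of a further step, lowered by 1.8 kcal/mol, estimates the barrier in free energy; the margin, 1.0 kcal/mol, was enough for at least four in five counted steps. 12.7 kcal/mol less 1.8 kcal/mol leaves 10.9 kcal/mol; computed: 11.9 kcal/mol; the gap, 1.0 kcal/mol, lies inside the margin. This step's electronic barrier is better taken from ωB97M-V/def2-TZVP, which on the same geometries gives 22.6 kcal/mol.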